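The forecaster could see the drawn structures, the bonds that change, and the setting of the calculation; it could see no energy, no length and no bond order. The reactants are `C[CH:3]=[CH2:5]` and `C[C:4](O)([OH:8])[CH2:9]O`, and the products are `C[C:4](O)=[O:8]` and `C[CH:3]([CH3:5])[CH2:9]O`. Read off these drawings, two bonds form and two break. C5-H8 forms at the methylene end of the alkene, and C3-C9 forms at its inner carbon. H8-O8 breaks at one hydroxyl group of the diol carbon C4, and C9-C4 breaks between that carbon and the hydroxymethyl carbon. In the drawings C4-O8 rises to a double bond and C3-C5 drops to a single bond. The atoms H8, O8, C4, C9, C3 and C5 make up the reacting set.

On the barrier, the forecaster reasoned that the cleavage of an ordinary carbon-carbon single bond in a cyclic arrangement with scant charge stabilisation would be costly. It expected the neighbouring hydroxyl groups to give some help by polarising the breaking bond. It therefore expected a barrier above that of common pericyclic hydrogen transfers, and it expected one below that of a homolytic fragmentation. On the geometry, the forecaster pictured the new bond from carbon to hydrogen as already fairly short at the saddle point. The forecaster pictured C9-C4 as stretched beyond its usual length but not yet severed. On the position, the forecaster argued that an energy release from the new carbonyl group would be set against an extensive reorganisation of bonding. It concluded that the transition state should be central.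

Bond orders (Wiberg, IAO basis) and IAO charges are ours, at B3LYP-D3(BJ)/def2-SVP on the geometries of the RGD1 data set. The saddle point and the energies are that set's own: electronic energies at B3LYP-D3/TZVP in the gas phase, each side as the set optimised it, each molecule on its own. The set assigned the saddle point to this reaction with a trained classifier, and it reports no path followed from it at a DFT level.

The geometry comes before the energies. For the hydrogen transfer, the optimised saddle point has C5-H8 measuring 1.17 Å at the transition state, with H8-O8 measuring 1.57 Å on the oxygen side. The forecast of 1.40 Å for C5-H8 was 0.23 Å too long. The bond orders of this pair add a second description: the saddle point shows C5-H8 with a bond order of 0.68 and H8-O8 with a bond order of 0.19.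

The carbon skeleton is the next question. Here the computed structure has C9-C4 measuring 2.10 Å, while the new carbon-carbon contact appears as C3-C9 measuring 2.54 Å. As to the breaking bond: the forecast of 2.05 Å for C9-C4 was 0.05 Å too short, which counts as a hit. The corresponding bond orders are C9-C4 with a bond order of 0.48 and C3-C9 with a bond order of 0.30. The two bonds that only change their order stand at C4-O8 with a bond order of 1.39 and C3-C5 with a bond order of 1.25.

How far has each bond come in this one picture? For the hydrogen pair, C5-H8 has made 71% of its change in bond order, and H8-O8 has made 77% of its change in bond order. For the carbon pair, C9-C4 has made 49% of its change in bond order, and C3-C9 has made 30% of its change in bond order. Two cross-comparisons can be stated: C5-H8 is further along than C3-C9 at the transition state, and at the transition state, H8-O8 is further along than C9-C4. Over the whole set, the four forming and breaking bonds have made 57% of their change in bond order on average at the transition state. The blind forecast that the transition state would be central holds: the saddle point is central.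

The energies remain. Between the two sides the data set has a -23.3 kcal/mol reaction energy. The back reaction faces a 93.2 kcal/mol reverse barrier above the separate products. In the forward direction the calculation gives a 70.0 kcal/mol barrier above the separate reactants. The blind forecast of 42.0 kcal/mol for the barrier was 28.0 kcal/mol too low. A second calculation, at the more reliable ωB97M-V/def2-TZVP//B3LYP-D3(BJ)/def2-SVP and with each molecule at its lowest located minimum, gives this step a forward barrier of 84.6 kcal/mol.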